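The forecaster had before it only the two drawn structures, the list of bonds that change, and the method by which the answer was to be obtained; no energy, no distance and no bond order from the calculation was available to it. The reactant is `CC(=O)C=C(N)N`, the product `CC(N)(N)C=C=O`, and the labelled reaction reads `N[C:7](N)=[CH:5][C:8](=O)[CH3:9]>>N[C:7](N)([CH:5]=[C:8]=O)[CH3:9]`. What can be read from these drawings is plain enough. The methyl carbon C9 is attached to the carbonyl carbon C8 in the reactant and to C7, the carbon bearing the two amino groups, in the product. C9-C8 breaks and C9-C7 forms. C8-C5 rises to a double bond, which gives the cumulated unit of the product, and C7-C5 drops to a single bond. No hydrogen changes its place. The reacting atoms C9, C8, C5 and C7 make up a ring of four atoms at the transition state.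

From this the forecaster reasoned that the methyl group would have to migrate as a bridging group between the two ends of the three-carbon chain. It reasoned that a shift of an alkyl group of this kind should find no easy orbital pathway, so that the barrier was expected to be very high. The forecaster argued that the amino groups should stabilise the reactant through conjugation that would be destroyed in the product. The forecaster concluded that the transition state should be late. The forming bond was expected to be the shorter of the two bridging contacts, and the breaking bond was expected to be somewhat longer.

The geometry of the saddle point comes before any energy. As reference points for the two contacts, the optimised structures have C9-C8 measuring 1.53 Å at the reactant end of the path and C9-C7 measuring 1.55 Å at the product end of the path. For the new contact of the methyl carbon, the located saddle point shows C9-C7 measuring 2.22 Å at the transition state. On this distance, the forecast of 1.98 Å for C9-C7 was 0.24 Å too short. The bond to the carbonyl carbon appears there as C9-C8 measuring 2.15 Å. The forecast of 2.12 Å for C9-C8 was 0.03 Å too short, which counts as a hit. The guess that the forming bond would be the shorter of the two contacts does not hold: it is the longer.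

How far the electronic reorganisation has come is a separate question from the distances, and it needs a definition: by bond order is meant the Wiberg bond order in the IAO basis, by charge the IAO charge, at B3LYP-D3(BJ)/def2-SVP. The migrating methyl carbon is bound to both termini, with C9-C7 with a bond order of 0.36 at the transition state and C9-C8 with a bond order of 0.34. In the chain the computed values are C8-C5 with a bond order of 1.57 and C7-C5 with a bond order of 1.02. Expressed as progress, C9-C7 stands at 37% of its change in bond order, and C9-C8 stands at 65% of its change in bond order. For the pair, the two forming and breaking bonds have made 51% of their change in bond order on average. As to where the saddle point lies on the path, the blind forecast that the transition state would be late does not hold: the transition state is central.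

There remains the height of the path. A convention applies to the energies: unless something else is named, an energy here is an electronic energy at ωB97M-V/def2-TZVP on geometries from B3LYP-D3(BJ)/def2-SVP in the gas phase, and a barrier is counted from the minimum at the reactant end of the path. Between the two ends the calculation finds a reaction energy of 20.3 kcal/mol in electronic energy between the minima at the two ends of the path at ωB97M-V/def2-TZVP//B3LYP-D3(BJ)/def2-SVP in the gas phase. The migration itself carries a barrier of 68.6 kcal/mol in electronic energy above the minimum at the reactant end of the path at ωB97M-V/def2-TZVP//B3LYP-D3(BJ)/def2-SVP in the gas phase. Regarding that quantity, the blind forecast of 70.0 kcal/mol for the barrier in electronic energy above the minimum at the reactant end of the path at ωB97M-V/def2-TZVP//B3LYP-D3(BJ)/def2-SVP in the gas phase was 1.4 kcal/mol too high, which counts as a hit.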